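`O=C1CC[N+:3](=[CH2:7])[N-:4]1.FC(F)(F)[C:5]#[CH:8]>>O=C1CC[N:3]2[CH2:7][C:5](C(F)(F)F)=[CH:8][N:4]12`

`O=C1CC[N+:3](=[CH2:7])[N-:4]1.CC(C)[C:5]#[CH:8]>>CC(C)[C:5]1=[CH:8][N:4]2C(=O)CC[N:3]2[CH2:7]1`

Taken from left to right as drawn, each of the two reactions is a 1,3-dipolar cycloaddition of an azomethine imine to an alkyne.

The single change between the two structures is the group on C5: a trifluoromethyl group in the trifluoromethyl member, an isopropyl group in the isopropyl member. The left-hand side of each reaction holds two separate molecules. One, the same in both members, is a ring in which the positively charged nitrogen N3 carries the methylene carbon C7 through a double bond and stands next to the negatively charged nitrogen N4. The other is a terminal alkyne, whose triple bond joins C5, the carbon with the group, to C8, the carbon with the hydrogen. The right-hand side of each reaction is one neutral molecule with two fused five-membered rings. In both members, two new bonds stand on the right-hand side, C7-C5 and N4-C8, and they close a ring through N3, C7, C5, C8 and N4. C7-N3 drops to a single bond, C5-C8 is a double bond on the right-hand side, and the formal charges on N3 and N4 are gone. On the left-hand side the group sits directly on C5, an atom of the triple bond; on the right-hand side it sits on C5 again, which now holds the new bond to C7 and the double bond to C8.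

A reaction energy is, for both members, the difference between the separate, relaxed molecules of the two sides, left-hand side subtracted from right-hand side; structures are not part of the comparison: reactants and products are the gas-phase ones in both media; only the medium changes; the reaction energies stay electronic and at B3LYP-D3(BJ)/def2-SVP; two reaction energies within 1.0 kcal/mol of each other are too close to call; otherwise the more negative one is named as the lower.

The trifluoromethyl member's reaction energy in the gas phase amounts to -68.7 kcal/mol, the isopropyl member's to -60.4 kcal/mol; the trifluoromethyl member's reaction energy is the lower of the two, by 8.3 kcal/mol.

In a conductor-like polarizable continuum model of acetonitrile the trifluoromethyl member shows a reaction energy of -60.7 kcal/mol, the isopropyl member one of -52.1 kcal/mol; the two differ by 8.6 kcal/mol, with the trifluoromethyl member the lower.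

Run the isopropyl member's reaction forwards and the trifluoromethyl member's backwards, on paper: the energy of that exchange is the isopropyl member's reaction energy less the trifluoromethyl member's.

Between the gas phase and the conductor-like model of acetonitrile the shifts in reaction energy are +8.0 kcal/mol for the trifluoromethyl member, +8.3 kcal/mol for the isopropyl member; that takes the difference from +8.3 kcal/mol to +8.6 kcal/mol: a change of 0.3 kcal/mol.

The count for this class covers 263 pairs built from 257 reactions: a reaction energy shifts by 5.7 kcal/mol in the median, a difference by 0.6 kcal/mol (sizes only); eight in ten differences change by 1.3 kcal/mol at most; of 197 pairs with a lower member in the gas phase, that member is still the lower in the conductor-like model of acetonitrile in 179, the other one in none, and the call is too close in 18; this pair was itself counted for the class.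

If a further pair from the class is to be judged, the difference in the conductor-like model of acetonitrile can be put equal to the one in the gas phase, a rule that is off by 1.3 kcal/mol or less eight times out of ten; of the 197 ranked pairs the ranking survives in 179; for a single reaction energy the median shift is 5.7 kcal/mol: at least twice a difference's 0.6 kcal/mol; the accuracy of the continuum model is not what these counts test.

This pair's own difference changes by 0.3 kcal/mol between the two settings, within the rule's 1.3 kcal/mol; the trifluoromethyl member stays the lower member, in the gas phase and in the conductor-like model of acetonitrile.

How often such an estimate holds was counted on some computed cases of the class; for further cases it may hold less often.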